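I start from the drawing: `CC(=O)[C:9](C)=[N+:3]=[N-:7].COC[C:6](C)=[S:4]>>COC[C@@:6]1(C)[N:7]=[N:3][C@@:9](C)(C(C)=O)[S:4]1`. Two bonds have to form, C9-S4 and N7-C6. C9-N3 drops to a single bond, and S4-C6 drops to a single bond. N3 and N7 are joined by a double bond on both sides as drawn. The step drawn here, read from left to right, is a 1,3-dipolar cycloaddition of a diazo compound to a thiocarbonyl group. Partner A is `CC(=O)[C:9](C)=[N+:3]=[N-:7]`, which bears N3, N7 and C9, and partner B is `COC[C:6](C)=[S:4]`, which bears S4 and C6.

I look at the neighbours next. C9 carries a methyl group and an acetyl group. C6 carries a methyl group and a methoxymethyl group. The new ring holds five atoms: C6, N7, N3, C9 and S4. I have three questions now. Do the two new bonds form in one motion? How far has each come at the saddle point? How high is the climb?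

I take the geometry first. The optimised saddle point shows 2.47 Å for C9-S4 and 2.13 Å for N7-C6 at the transition state. I set that beside the closed ring: a C9-S4 distance of 1.86 Å at the product end of the path and an N7-C6 distance of 1.48 Å. Now I need a measure of progress. Bond orders are Wiberg bond orders in the IAO basis and charges are IAO charges, at B3LYP-D3(BJ)/def2-SVP. The new bonds carry a C9-S4 bond order of 0.31 at the transition state and an N7-C6 bond order of 0.36. The two old double bonds carry a C9-N3 bond order of 1.28 and an S4-C6 bond order of 1.46. I turn to the position on the path. On average the two forming bonds stand at 35% of their change in bond order. This is an early transition state. On the motion, the path runs in one stage, and along the path N7-C6 and C9-S4 change together.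

Which partner gives electrons? Partner A has given up 0.14 e of charge at the transition state, and partner B has taken up 0.14 e of charge at the transition state.

Energies come next. Energies are given in free energy (low modes after Grimme, 1 atm) at ωB97M-V/def2-TZVP//B3LYP-D3(BJ)/def2-SVP in the gas phase and a barrier is counted from the separated molecules, unless something else is named. Do the frontier orbitals name one direction? Here, the gap from the HOMO of partner A to the LUMO of partner B at B3LYP-D3(BJ)/def2-SVP, 4.3 eV, and the gap from the HOMO of partner B to the LUMO of partner A at B3LYP-D3(BJ)/def2-SVP, 4.2 eV, are about the same. What does bending each partner take? I find that the electronic distortion energy of partner A at B3LYP-D3(BJ)/def2-SVP in the gas phase, 19.0 kcal/mol, is larger than that of partner B, 7.0 kcal/mol. Against that cost stands an electronic interaction energy of -22.5 kcal/mol between the two distorted partners at the transition state at B3LYP-D3(BJ)/def2-SVP in the gas phase.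

How high is the climb, then? The calculation gives a 22.6 kcal/mol barrier at ωB97M-V/def2-TZVP//B3LYP-D3(BJ)/def2-SVP in the gas phase, in free energy (low modes after Grimme, 1 atm), above the separated molecules. Where does the step end? It ends with a -12.7 kcal/mol reaction energy at ωB97M-V/def2-TZVP//B3LYP-D3(BJ)/def2-SVP in the gas phase, in free energy (low modes after Grimme, 1 atm), between the separate, relaxed molecules of the two sides.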